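On the board we have `C[C:3](=[CH2:5])[C:4](Cl)=[CH2:1].c1coc([CH:9]=[O:7])n1>>C[C:3]1=[C:4](Cl)[CH2:1][C@@H:9](c2ncco2)[O:7][CH2:5]1`. Two bonds form in this step, C1-C9 and C5-O7. No bond breaks outright. Then C3-C5 drops to a single bond, C1-C4 drops to a single bond and C9-O7 drops to a single bond, while C4-C3 rises to a double bond. C3 carries the methyl group, C4 carries the chlorine, and C9 carries the oxazole ring. As drawn, the product holds a six-membered ring made of C1, C9, O7, C5, C3 and C4. The step drawn here, read from left to right, is a hetero-Diels-Alder reaction of a diene with a heterodienophile.

We take the saddle point and the minima on both sides as optimised at B3LYP-D3(BJ)/def2-SVP in the gas phase, and every other level on our board is a single point on those structures. At the saddle point the reacting atoms form a ring of six atoms, and the shape is endo. Three questions stand open. How high is this saddle point? What does the reaction energy come to? How far do these numbers differ from level to level?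

For the energies, what follows is electronic energy at B3LYP-D3(BJ)/def2-SVP in the gas phase, with each barrier counted from the separated molecules, wherever nothing else is named. The calculation gives a barrier of 15.2 kcal/mol in electronic energy above the separated molecules at B3LYP-D3(BJ)/def2-SVP in the gas phase. For the step as a whole we write down a reaction energy that comes to -29.5 kcal/mol in electronic energy between the separate, relaxed molecules of the two sides at B3LYP-D3(BJ)/def2-SVP in the gas phase.

Now we keep the dispersion term and turn to another basis set. Here we find a barrier of 15.4 kcal/mol in electronic energy above the separated molecules at B3LYP-D3(BJ)/6-31G(d)//B3LYP-D3(BJ)/def2-SVP in the gas phase. Beside it goes a reaction energy that comes to -29.0 kcal/mol in electronic energy between the separate, relaxed molecules of the two sides at B3LYP-D3(BJ)/6-31G(d)//B3LYP-D3(BJ)/def2-SVP in the gas phase. In electronic energy in the gas phase, the change from B3LYP-D3(BJ)/def2-SVP to B3LYP-D3(BJ)/6-31G(d)//B3LYP-D3(BJ)/def2-SVP moves the barrier, counted from the separated molecules, by 0.2 kcal/mol: the two values count as about the same.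

Next we take the dispersion term off and return to the basis set we began with. Our board now carries a barrier of 24.8 kcal/mol in electronic energy above the separated molecules at B3LYP/def2-SVP//B3LYP-D3(BJ)/def2-SVP in the gas phase. With it we note a reaction energy that comes to -22.4 kcal/mol in electronic energy between the separate, relaxed molecules of the two sides at B3LYP/def2-SVP//B3LYP-D3(BJ)/def2-SVP in the gas phase. At B3LYP-D3(BJ)/def2-SVP, in electronic energy, the D3(BJ) dispersion term lowers the barrier, counted from the separated molecules, by 9.6 kcal/mol.

With the dispersion term still off, we go over to the other basis set once again. This entry is a barrier of 25.0 kcal/mol in electronic energy above the separated molecules at B3LYP/6-31G(d)//B3LYP-D3(BJ)/def2-SVP in the gas phase. Next to it we write a reaction energy that comes to -21.9 kcal/mol in electronic energy between the separate, relaxed molecules of the two sides at B3LYP/6-31G(d)//B3LYP-D3(BJ)/def2-SVP in the gas phase. In electronic energy in the gas phase, the change from B3LYP-D3(BJ)/def2-SVP to B3LYP/6-31G(d)//B3LYP-D3(BJ)/def2-SVP raises the barrier, counted from the separated molecules, by 9.8 kcal/mol.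

The last level on our board brings another functional and another basis set. Its entry is a barrier of 21.1 kcal/mol in electronic energy above the separated molecules at ωB97M-V/def2-TZVP//B3LYP-D3(BJ)/def2-SVP in the gas phase. Beside that stands a reaction energy that comes to -30.6 kcal/mol in electronic energy between the separate, relaxed molecules of the two sides at ωB97M-V/def2-TZVP//B3LYP-D3(BJ)/def2-SVP in the gas phase. In electronic energy in the gas phase, the change from B3LYP-D3(BJ)/def2-SVP to ωB97M-V/def2-TZVP//B3LYP-D3(BJ)/def2-SVP raises the barrier, counted from the separated molecules, by 5.9 kcal/mol.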